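At the reactant end of the path, before any bond has started to change, the molecule is an enol ester, and the whole step reads `CC(=O)c1ccc([C:9](=[O:5])/[CH:8]=[C:2](/C)[O:3][CH:6]=O)cc1>>CC(=O)c1ccc(/[C:9]([O:5][CH:6]=O)=[CH:8]/[C:2](C)=[O:3])cc1`. The step drawn here, read from left to right, is a 1,5-shift of an acyl group between the two oxygens of an enol ester of a 1,3-dicarbonyl compound.

The reactant is built on a chain of five atoms: O5, C9, C8, C2 and O3. O5 is a ketone oxygen, double-bonded to C9. C9 bears a benzene ring and is joined to C8, which carries one hydrogen and is double-bonded to C2. C2 bears a methyl group and O3. O3 is the ester oxygen: it carries C6, the carbon of a formyl group, which has one hydrogen and a doubly bonded oxygen of its own. The acyl group of this step is that formyl group. The benzene ring also holds an acetyl group para to C9, drawn alike on both sides of the arrow, and none of its bonds stands among those that change.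

The formyl group passes from one end of the chain to the other. The one bond that forms is O5-C6, and the one bond that breaks is O3-C6. C6 keeps its hydrogen and its doubly bonded oxygen. Four bonds of the chain change in the same step: O5-C9 drops to a single bond, C9-C8 rises to a double bond, C8-C2 drops to a single bond, and C2-O3 rises to a double bond.

The product end therefore holds the same chain with the roles of its two oxygens exchanged. O3 is now the ketone oxygen, on C2, and C2 with its methyl group makes up an acetyl group attached to C8. O5 is now the ester oxygen, on C9, and it carries the formyl group. C9 keeps the benzene ring and is double-bonded to C8, which still carries its hydrogen. In the reactant the ketone carbon C9 bears the ring and the enol carbon C2 bears the methyl group; in the product the ketone carbon C2 bears the methyl group and the enol carbon C9 bears the ring. Reactant and product are isomers with the same groups on the same carbons, and they differ in which of O3 and O5 carries C6.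

A bond's progress is the share made of its change in Wiberg bond order from end to end of the path; the energies, electronic, in the gas phase, at B3LYP-D3(BJ)/def2-SVP, count from the minimum at the reactant end of the path. The barrier comes to 10.3 kcal/mol, the reaction energy to +0.1 kcal/mol. The saddle point in numbers: O5-C6 1.67 Å (bond order 0.54) and O3-C6 1.68 Å (bond order 0.53). 51%: so far, on the mean, the two forming and breaking bonds have come at the saddle point; over 73 steps of the class, computed alike, the median is 50%, and the middle eight tenths run from 49% to 51%: this step lies at the upper edge of that span, within a point of its end. Halved at the median of their reaction energies, +0.3 kcal/mol, these steps show a median of 50% at the saddle points of the half with the lower reaction energies and of 51% in the other half: within a point of each other: in this class the two halves do not part; this step is of the half with the lower reaction energies. Its class beside two others computed alike, in the order of their median reaction energies; each gives that median and the median of how far the bonds have come at the saddle points: an allylboration of an aldehyde, 67 steps: -36.4 kcal/mol, 38%; a ring closure of an alpha-diazoimine to a 1,2,3-triazole, 54 steps: -22.4 kcal/mol, 20%; this step's class, 73 steps: +0.3 kcal/mol, 50%. On a next step of this step's class allow for one point to either side of the class's median: eight of ten or more of its steps lie within that.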